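The bonds to be made in `CC(=O)[C:3]#[N+:1][O-:7].C[C:8](C)=[CH:4]C(=O)C(F)(F)F>>CC(=O)[C:3]1=[N:1][O:7][C@H:4](C(=O)C(F)(F)F)[C:8]1(C)C` are C3-C8 and O7-C4. No bond is lost outright: C8-C4 drops to a single bond, and C3-N1 drops to a double bond. C3 carries the acetyl group, C8 carries two methyl groups, and C4 carries one hydrogen and the trifluoroacetyl group. The new bonds join the two molecules at both ends, so the product holds a five-membered ring of C3, N1, O7, C4 and C8. As drawn, from left to right, this step is a 1,3-dipolar cycloaddition of a nitrile oxide to an alkene.

At the saddle point the reacting atoms form a ring of five atoms. This saddle point and the minima on both sides were optimised at B3LYP-D3(BJ)/def2-SVP, and each of the other levels is a single point on those geometries. How high is the barrier at the geometry's own level? What does each single point do to that number? For the energies that now come, unless something else is named, an energy here is an electronic energy at B3LYP-D3(BJ)/def2-SVP in the gas phase and a barrier is counted from the separated molecules.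

Two of the other levels share a functional and differ in basis set, and the third differs from them in both. For the first of the pair, set against B3LYP-D3(BJ)/def2-SVP, M06-2X/6-31G(d)//B3LYP-D3(BJ)/def2-SVP raises the barrier, counted from the separated molecules, by 3.9 kcal/mol; both barriers are in electronic energy in the gas phase. For the second of the pair, set against B3LYP-D3(BJ)/def2-SVP, M06-2X/6-311+G(d,p)//B3LYP-D3(BJ)/def2-SVP raises the barrier, counted from the separated molecules, by 6.5 kcal/mol; both barriers are in electronic energy in the gas phase. For the remaining level, set against B3LYP-D3(BJ)/def2-SVP, PBE0-D3(BJ)/def2-TZVP//B3LYP-D3(BJ)/def2-SVP raises the barrier, counted from the separated molecules, by 4.1 kcal/mol; both barriers are in electronic energy in the gas phase.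

Now the barriers themselves, in the same order. The geometry's own level gives a 6.8 kcal/mol barrier above the separated molecules, in electronic energy at B3LYP-D3(BJ)/def2-SVP in the gas phase. The first of the pair of single points has a 10.7 kcal/mol barrier above the separated molecules, in electronic energy at M06-2X/6-31G(d)//B3LYP-D3(BJ)/def2-SVP in the gas phase. The second of the pair has a 13.3 kcal/mol barrier above the separated molecules, in electronic energy at M06-2X/6-311+G(d,p)//B3LYP-D3(BJ)/def2-SVP in the gas phase. The remaining level comes out with a 10.9 kcal/mol barrier above the separated molecules, in electronic energy at PBE0-D3(BJ)/def2-TZVP//B3LYP-D3(BJ)/def2-SVP in the gas phase.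

What of the step as a whole, from the two reactants to the ring? The geometry's own level assigns it a reaction energy that comes to -38.1 kcal/mol between the separate, relaxed molecules of the two sides, in electronic energy at B3LYP-D3(BJ)/def2-SVP in the gas phase. The first of the pair assigns a reaction energy that comes to -50.0 kcal/mol between the separate, relaxed molecules of the two sides, in electronic energy at M06-2X/6-31G(d)//B3LYP-D3(BJ)/def2-SVP in the gas phase. The second of the pair assigns a reaction energy that comes to -45.3 kcal/mol between the separate, relaxed molecules of the two sides, in electronic energy at M06-2X/6-311+G(d,p)//B3LYP-D3(BJ)/def2-SVP in the gas phase. The remaining level assigns a reaction energy that comes to -39.7 kcal/mol between the separate, relaxed molecules of the two sides, in electronic energy at PBE0-D3(BJ)/def2-TZVP//B3LYP-D3(BJ)/def2-SVP in the gas phase.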